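The step as drawn: `Cn1n(-c2ccccc2)c(=O)c(N(C[CH:4]=[CH2:1])C(=O)/C=N/O)[c:3]1>>Cn1n(-c2ccccc2)c(=O)c2[c:3]1[C@H:4]([CH2:1])CN2C(=O)/C=N/O`. C3 sits in a five-membered ring, bonded to the nitrogen that carries the methyl group and to the ring carbon that carries the amide nitrogen. C3 bears no hydrogen and holds the unpaired electron. The next ring nitrogen carries the phenyl group, and the ring also holds a carbonyl group. The amide nitrogen bears two groups: the allyl group, attached through its methylene, and an acyl group that ends in an oxime. In the allyl group, C4 is the inner alkene carbon, with one hydrogen, and C1 is the terminal methylene. As drawn, the step is a five-membered ring closure by an aryl radical on an allyl group. One bond has to form, C4-C3, and no bond is drawn as breaking. C1-C4 falls to a single bond, and the product carries its unpaired electron on C1, outside the new ring.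

How close are C4 and C3 in the transition state, and how much has the alkene bond stretched there? The alkene in the computation yields C1-C4 measuring 1.32 Å at the reactant end of the path, against a C1-C4 distance of 1.36 Å at the saddle point. The forming bond shows C4-C3 measuring 2.22 Å at the saddle. The new ring closes with a C4-C3 distance of 1.50 Å in the path's last minimum, next to a C1-C4 distance of 1.48 Å at the product end.

How large is the barrier, and how much energy does the closure release? For the energies, barriers start from the starting minimum, as gas-phase electronic energy. The origin of both geometries and energies is OrbMol v2 (a neural network potential). The closure has to clear a 4.8 kcal/mol barrier. The calculation finds a reaction energy that comes to -25.8 kcal/mol between the two end minima. The barrier belongs to a single starting conformer. The potential stands in for ωB97M-V/def2-TZVPD.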